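Bonds to make and break in `C[C:7](Cl)=[CH2:10].Clc1ccc([C:9](=[O:5])[O:2][OH:8])cc1>>C[C@@:7]1(Cl)[CH2:10][O:8]1.Clc1ccc([C:9]([OH:5])=[O:2])cc1`: C10-O8, C7-O8 and H8-O5 form, O8-H8 and O8-O2 break. As drawn, from left to right, this step is an epoxidation of an alkene by a peracid (the Prilezhaev reaction). The alkene `C[C:7](Cl)=[CH2:10]` is propene with a chlorine on its middle carbon. C7 is that carbon: it bears the chlorine and a methyl group, and its double bond runs to C10, a methylene end with two hydrogens. The peracid `Clc1ccc([C:9](=[O:5])[O:2][OH:8])cc1` has a benzene ring with a chlorine para to the carbonyl carbon C9. C9 bears a double bond to O5 and a single bond to O2; O2 is bonded to O8, and O8 is the hydroxyl oxygen carrying H8 at the end of the chain. On the product side, `C[C@@:7]1(Cl)[CH2:10][O:8]1` is an epoxide, a three-membered ring of two carbons and one oxygen. Its oxygen is O8, the atom that leaves O2 and passes to the alkene carbons. C10-C7 drops to a single bond. C7 now carries four different groups, namely chlorine, methyl, C10 and O8, and the product is drawn with one defined configuration at that centre. The other product, `Clc1ccc([C:9]([OH:5])=[O:2])cc1`, is the carboxylic acid of the same chlorinated ring. H8 is the hydrogen that passes to O5, now the hydroxyl oxygen of the acid. At C9 the two oxygens trade roles: O2-C9 rises to a double bond and C9-O5 drops to a single bond. Each reaction energy is taken between the separate, relaxed molecules of the two sides; the energies are electronic, in the gas phase; the geometries come from B3LYP-D3(BJ)/def2-SVP and stay the same at both levels. The reaction energy of this step is -49.4 kcal/mol at B3LYP-D3(BJ)/def2-SVP, -51.0 kcal/mol at ωB97M-V/def2-TZVP; that is a shift of -1.6 kcal/mol. Among the 503 steps counted for this class, the median shift is -2.0 kcal/mol, with eight of ten between -2.8 kcal/mol and -1.4 kcal/mol; this step is among those counted and lies inside that span. For a further step in this class, the reaction energy at ωB97M-V/def2-TZVP is estimated as the one at B3LYP-D3(BJ)/def2-SVP less 2.0 kcal/mol, with a margin of 0.8 kcal/mol, as far as that span reaches from the median; such a margin covers the move from one level to the other and says nothing of the error left at the second. This step by the rule: -49.4 kcal/mol less 2.0 kcal/mol comes to -51.4 kcal/mol, against -51.0 kcal/mol at ωB97M-V/def2-TZVP, a gap of 0.4 kcal/mol, inside the margin.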